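Six atoms make up the ring in which the bonds change at the saddle point of `Br/[CH:7]=[CH:2]/[CH:8]=[CH2:1].c1cncc(C[CH:6]=[O:9])c1>>Br[C@@H:7]1[CH:2]=[CH:8][CH2:1][C@@H:6](Cc2cccnc2)[O:9]1`: C1, C8, C2, C7, O9 and C6.

The step drawn here, read from left to right, is a hetero-Diels-Alder reaction of a diene with a heterodienophile.

What can the drawing alone tell us? The bromine stands on C7, at one end of the four-carbon chain, and C1 is the methylene end at the other. C6 carries O9 and the methylene link to the pyridine ring. Two bonds form, C1-C6 and C7-O9. C6-O9 drops to a single bond, as do C1-C8 and C2-C7, and C8-C2 rises to a double bond. All of this comes from reading the structures, and none of it gives an energy.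

For an energy, a geometry has to be known. The saddle point and the minima on both sides were optimised at B3LYP-D3(BJ)/def2-SVP, and every other level here is a single point on those geometries. So the questions are plain. How high is the barrier at the geometry's own level? What number stands there with another basis set? What number stands there with another functional as well?

Unless something else is named, barriers are counted from the separated molecules and given in electronic energy, in the gas phase, at B3LYP-D3(BJ)/def2-SVP. This step's numbers are for its exo transition state, which lies above the endo one. For the step as drawn, the calculation arrives at a 17.6 kcal/mol barrier at B3LYP-D3(BJ)/def2-SVP in the gas phase, in electronic energy, above the separated molecules. With the basis set changed, the same structures carry a 21.3 kcal/mol barrier at B3LYP-D3(BJ)/def2-TZVP//B3LYP-D3(BJ)/def2-SVP in the gas phase, in electronic energy, above the separated molecules. With the functional changed too, the step has a 24.4 kcal/mol barrier at ωB97X-D/def2-TZVP//B3LYP-D3(BJ)/def2-SVP in the gas phase, in electronic energy, above the separated molecules.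

The other end of the step deserves the same scrutiny: what does each level say of the product against the reactants? The first of the three levels yields a reaction energy of -35.5 kcal/mol at B3LYP-D3(BJ)/def2-SVP in the gas phase, in electronic energy, between the separate, relaxed molecules of the two sides. The second yields a reaction energy of -28.9 kcal/mol at B3LYP-D3(BJ)/def2-TZVP//B3LYP-D3(BJ)/def2-SVP in the gas phase, in electronic energy, between the separate, relaxed molecules of the two sides. The third yields a reaction energy of -33.1 kcal/mol at ωB97X-D/def2-TZVP//B3LYP-D3(BJ)/def2-SVP in the gas phase, in electronic energy, between the separate, relaxed molecules of the two sides.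

One question remains for the saddle point: how far does each barrier stand from the one at the geometry's own level? Take the basis set to begin with: in electronic energy in the gas phase, the change from B3LYP-D3(BJ)/def2-SVP to B3LYP-D3(BJ)/def2-TZVP//B3LYP-D3(BJ)/def2-SVP raises the barrier, counted from the separated molecules, by 3.7 kcal/mol. Then take the change of functional and basis set: in electronic energy in the gas phase, the change from B3LYP-D3(BJ)/def2-SVP to ωB97X-D/def2-TZVP//B3LYP-D3(BJ)/def2-SVP raises the barrier, counted from the separated molecules, by 6.8 kcal/mol.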